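Which bonds have to be made and which have to be broken in this step, `CC/[C:8](=[CH:3]\C)[O:2][B:7](C)C.[CH2:5]=[O:1]>>CC[C:8]([C@H:3](C)[CH2:5][O:1][B:7](C)C)=[O:2]`, and what sits at the reacting atoms on each side?

C3-C5 and B7-O1 have to be made, and O2-B7 has to be broken. The step drawn here, read from left to right, is an aldol addition of a boron enolate to an aldehyde over a ring of six in which boron passes from the enolate's oxygen to the aldehyde's.

On the left stand two molecules. The boron enolate `C/[CH:3]=[C:8](\CC)[O:2][B:7](C)C` has a double bond between C3 and C8. C3 carries a methyl group and one hydrogen, and C8 carries an ethyl group and O2. O2 is bonded to B7, which bears two methyl groups. The aldehyde `[CH2:5]=[O:1]` is formaldehyde, with two hydrogens on C5 and a double bond between C5 and O1.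

On the right stands one open-chain molecule, the ketone `CC[C:8](=[O:2])[C@H:3](C)[CH2:5][O:1][B:7](C)C`, which also holds the boron. C8-O2 rises to a double bond, and this oxygen has lost its link to boron. C3-C8 drops to a single bond, and O1-C5 drops to a single bond. C3 now carries four different groups: methyl, hydrogen, the carbonyl carbon C8 and the methylene carbon C5. It is drawn with one defined configuration. C5 stands between C3 and O1, and O1 is the oxygen that bears the dimethylboron end of the chain.

Both levels are run on one set of geometries, from B3LYP-D3(BJ)/def2-SVP; the energies are electronic, in the gas phase; reaction energies are differences between the separate, relaxed molecules of the two sides. This step's reaction energy reads -37.0 kcal/mol at B3LYP-D3(BJ)/def2-SVP and -32.4 kcal/mol at B3LYP-D3(BJ)/def2-TZVP: the reaction energy shifts by +4.6 kcal/mol. Over 54 counted steps of this class, the shift has a median of +4.9 kcal/mol, eight of ten from +3.9 kcal/mol to +5.6 kcal/mol; this step is among those counted and lies inside that span. Given a further step of the class, add 4.9 kcal/mol to its reaction energy at B3LYP-D3(BJ)/def2-SVP to estimate the one at B3LYP-D3(BJ)/def2-TZVP; 1.0 kcal/mol is the margin, as far as that span reaches from the median; what the margin covers is the shift's spread among the counted steps, not the error of either level. Applied to this step, the rule turns -37.0 kcal/mol into -32.1 kcal/mol (plus 4.9 kcal/mol); the value computed at B3LYP-D3(BJ)/def2-TZVP is -32.4 kcal/mol, 0.3 kcal/mol away, inside the margin.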